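`C[C@@:5]1(C(F)F)[CH:2]=[CH:4][O:9]1>>C/[C:5](C(F)F)=[CH:2]/[CH:4]=[O:9]`

`C[C@:5]1(c2cccc(C#N)c2)[CH:2]=[CH:4][O:9]1>>C/[C:5](c1cccc(C#N)c1)=[CH:2]/[CH:4]=[O:9]`

Read from left to right, both reactions drawn here are of one class: each is a four-electron ring opening of a 2H-oxete.

The two reactants differ at one position: C5 carries a difluoromethyl group in the difluoromethyl member and a 3-cyanophenyl group in the 3-cyanophenyl member. The rest of the drawing is shared. Each reactant holds a four-membered ring of the atoms C5, C2, C4 and O9: three carbons and one oxygen. C2 and C4 are joined by the ring double bond, and each carries one hydrogen. O9 bridges C4 and C5. C5 is the saturated ring carbon, and beside its two ring bonds it bears a methyl group and the varied group. In both members O9-C5 breaks, and no new bond forms between atoms that were apart, so the ring opens to a chain. In the same step C2-C5 rises to a double bond, O9-C4 rises to a double bond, and C4-C2 drops to a single bond. The varied group stands directly on C5, an atom whose bond to O9 breaks. The difluoromethyl group is one carbon holding two fluorine atoms and a hydrogen. The 3-cyanophenyl group is a benzene ring attached to C5 through one ring carbon, with the cyano group meta to that attachment. Each product is an open-chain unsaturated aldehyde: C4 is the aldehyde carbon, and C5 is an alkene carbon bearing the methyl group and the varied group.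

A gap is called only where it is larger than 1.0 kcal/mol; both members' barriers are counted from the reactant at its lowest located minimum; no structure is optimised anew in the solvent model: the geometries are the gas-phase ones; electronic energy and the level B3LYP-D3(BJ)/def2-SVP apply to every barrier here. In the gas phase the barrier is 24.8 kcal/mol for the difluoromethyl member and 22.3 kcal/mol for the 3-cyanophenyl member: the 3-cyanophenyl member has the lower barrier, by 2.5 kcal/mol. In a conductor-like polarizable continuum model of toluene, the difluoromethyl member has a barrier of 24.0 kcal/mol and the 3-cyanophenyl member one of 21.1 kcal/mol: the 3-cyanophenyl member has the lower barrier, by 2.9 kcal/mol. The barriers move by -0.8 kcal/mol for the difluoromethyl member and by -1.2 kcal/mol for the 3-cyanophenyl member between the gas phase and the conductor-like model of toluene; the gap, the 3-cyanophenyl member's barrier less the difluoromethyl member's, goes from -2.5 kcal/mol to -2.9 kcal/mol: a move of 0.4 kcal/mol. Over 368 counted pairs, made of 264 reactions of this class, by size, the median move is 1.0 kcal/mol for a barrier and 0.2 kcal/mol for a gap, and eight gaps of ten move by 0.5 kcal/mol or less; the order that is called in the gas phase, in 296 pairs, stands in the conductor-like model of toluene in 289, is turned round in none and is too close to call in 7; this pair is among those counted. For a further pair of this class, the estimate of the gap in the conductor-like model of toluene is the gap in the gas phase, to within 0.5 kcal/mol in eight cases of ten; the barriers themselves move at least twice as far: 1.0 kcal/mol in the median against 0.2 kcal/mol; the 0.5 kcal/mol comes from the spread of the gaps' moves and says nothing of the error of the continuum model. This pair's own move of the gap, 0.4 kcal/mol, lies within the 0.5 kcal/mol that covers eight cases of ten; the pair's order holds: the 3-cyanophenyl member has the lower barrier in the gas phase and in the conductor-like model of toluene.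

How often such an estimate holds was counted on some computed cases of the class; for further cases it may hold less often.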